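`c1cc(cnc1)-c1cc2cc([c:2](nc2cc1)[O-:4])N.[CH3:6][Cl:3]`

The bonds I have to deal with are O4-C6 and C6-Cl3, and I write the step down with them marked: `c1cc(cnc1)-c1cc2cc([c:2](nc2cc1)[O-:4])N.[CH3:6][Cl:3]>>c12c(cc(cc2)-c2cnccc2)cc(N)[c:2]([O:4][CH3:6])n1.[Cl-:3]`. O4-C6 forms. C6-Cl3 breaks. The oxygen O4 carries the negative charge and is bonded to the ring carbon C2. The methyl carbon C6 carries the chlorine Cl3. In kind, the step is a substitution of halide by an aryloxide.

I have three things to ask. How high is the saddle point? What happens to that height when I change the kind of energy? And what happens to it when I change the zero?

I take the height first, and I fix my terms: barriers count from the isolated molecules, as gas-phase electronic energy, save where noted. The geometries and energies were produced by OrbMol v2 (a neural network potential). For this step I write down a barrier of 7.6 kcal/mol above the separated molecules, in electronic energy. A single initial conformer lies behind the barrier.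

Now the kind of energy. I go straight from bare electronic energy to free energy, and the low modes need one sentence from me. In the treatment after Grimme, each vibration's entropy lies between that of a harmonic oscillator and that of a free rotor, closer to the rotor the softer the vibration, while zero-point energy and enthalpy stay harmonic. In free energy (298 K, 1 atm, low modes treated after Grimme), the barrier from the separate molecules is 11.5 kcal/mol higher than in electronic energy. I note a barrier of 19.1 kcal/mol above the isolated molecules, in free energy.

Now the zero. The substrate and the chloromethane can stand apart, or they can form one bound pair, and that pair is a minimum of its own. Counting from the partners' complex instead of the separated molecules adds 10.3 kcal/mol to the electronic barrier. On that second zero I get a barrier of 17.9 kcal/mol above the partners' complex, in electronic energy. Beside it I place a barrier of 19.0 kcal/mol above the two partners' complex, in free energy. The potential was built to copy ωB97M-V/def2-TZVPD.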